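The tert-butyl member: `CC(C)(C)[C:6]1=[CH:2][C@:7]2(Cl)[C:1](=O)[O:4][C@H:11]1[CH:5]=[CH:10]2>>O=[C:1]=[O:4].CC(C)(C)[c:6]1[cH:11][cH:5][cH:10][c:7](Cl)[cH:2]1`

The 2-pyridyl member: `O=[C:1]1[O:4][C@H:11]2[CH:5]=[CH:10][C@:7]1(Cl)[CH:2]=[C:6]2c1ccccn1>>O=[C:1]=[O:4].Cl[c:7]1[cH:10][cH:5][cH:11][c:6](-c2ccccn2)[cH:2]1`

Each of the two reactions drawn here, read from left to right, is a retro-Diels-Alder loss of carbon dioxide from the bicyclic adduct of a 2-pyrone and an alkyne.

Same core in both reactions. The tert-butyl member and the 2-pyridyl member each start from a bicyclic molecule with bridgehead carbons C7 and C11, and chlorine sits on C7. Three two-atom bridges join the bridgeheads. One is C2 and C6, drawn with a double bond. Another is C10 and C5, also drawn with a double bond. The third is the ester bridge: carbonyl carbon C1 is attached to C7, and ring oxygen O4 is attached to C11.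

Two bonds break, C7-C1 and C11-O4, and no new bond forms between separate atoms. The carbocycle C7, C2, C6, C11, C5, C10 stays intact as a six-membered ring. In that ring, C7-C10, C7-C2, C5-C11 and C11-C6 are single bonds in the reactant and gain double-bond character.

The one change is the group on C6: tert-butyl in one member, 2-pyridyl in the other, the latter attached through the ring carbon next to its nitrogen. C6 neither gains nor loses a bond as drawn. It is directly bonded to C11, which loses O4, so the group stands next to a reacting atom.

Both members release carbon dioxide, made of C1, O4 and the carbonyl oxygen, with O4-C1 gaining double-bond character. The other product is a benzene ring with C2 between the chlorine-bearing C7 and the substituted C6: `CC(C)(C)c1cccc(Cl)c1` for the tert-butyl member and `Clc1cccc(-c2ccccn2)c1` for the 2-pyridyl member.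

Either member's barrier starts from the reactant at its lowest located minimum; the barriers are given in electronic energy, in the gas phase; a gap is called only where it is larger than 1.0 kcal/mol; both levels use one set of geometries, optimised at B3LYP-D3(BJ)/def2-SVP.

At B3LYP-D3(BJ)/def2-SVP the calculation gives 14.6 kcal/mol for the tert-butyl member and 15.9 kcal/mol for the 2-pyridyl member: the tert-butyl member has the lower barrier, by 1.3 kcal/mol.

The tert-butyl member's barrier stands at 13.2 kcal/mol and the 2-pyridyl member's at 14.3 kcal/mol at B3LYP-D3(BJ)/def2-TZVP; the tert-butyl member's is the lower by 1.1 kcal/mol.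

Going from B3LYP-D3(BJ)/def2-SVP to B3LYP-D3(BJ)/def2-TZVP, the barrier of the tert-butyl member moves by -1.4 kcal/mol, that of the 2-pyridyl member by -1.6 kcal/mol; the gap, the 2-pyridyl member's barrier less the tert-butyl member's, goes from +1.3 kcal/mol to +1.1 kcal/mol: a move of 0.2 kcal/mol.

For the 329 pairs counted in this class, which 247 reactions make up, a barrier's move has a median size of 1.6 kcal/mol, a gap's move one of 0.2 kcal/mol, and eight of ten gaps move by no more than 0.3 kcal/mol; of the 129 pairs whose gap is called at B3LYP-D3(BJ)/def2-SVP, the order at B3LYP-D3(BJ)/def2-TZVP is the same in 111, the reverse in none and too close to call in 18; the class's count takes in this pair too.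

Turning to a further pair of the class, the gap at B3LYP-D3(BJ)/def2-TZVP is usually found within 0.3 kcal/mol of the gap at B3LYP-D3(BJ)/def2-SVP; against a gap's 0.2 kcal/mol, a barrier's own median move is 1.6 kcal/mol: twice as much or more; how true either level is lies outside these numbers.

This pair's own move of the gap, 0.2 kcal/mol, lies within the 0.3 kcal/mol that covers eight cases of ten; and the order stands: the lower barrier is the tert-butyl member's at B3LYP-D3(BJ)/def2-SVP and at B3LYP-D3(BJ)/def2-TZVP.

How often such an estimate holds was counted on some computed cases of the class; for further cases it may hold less often.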